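The partner common to both reactions, `[CH2-:3]/[N+:9](C)=[CH:5]\[C:10](C)=[O:7]`, carries a methyl group on N9 and an acetyl group on C5, while C3 is a bare methylene end. It meets a terminal alkyne, `C#CCC` in the ethyl member and `C#CCO` in the hydroxymethyl member. The ethyl member is drawn as `C/[N+:9]([CH2-:3])=[CH:5]/[C:10](C)=[O:7].CC[C:4]#[CH:1]>>CC[C:4]1=[CH:1][CH2:3][N:9](C)[C@@H:5]1[C:10](C)=[O:7]`. Two bonds form, C5-C4 and C3-C1, and C4-C1, triple in the alkyne, is double in the product, while C5-N9 goes from double to single. The product `CCC1=CCN(C)[C@@H]1C(C)=O` has a five-membered ring holding one nitrogen.

The one change is the group on C4. The varied group therefore sits directly on an atom that gains a bond, and its partner in that bond is the acetyl-bearing C5. Both groups reach C4 through a methylene carbon; the ethyl group ends in a methyl, the hydroxymethyl group in a hydroxyl.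

From these structures the forecaster reasoned that the hydroxyl oxygen would pull electron density out of the triple bond through the sigma framework. That alkyne should then be a little more receptive to the nucleophilic carbon of its partner. The forecaster pictured a weak contact in the transition state between the hydroxyl group and the carbonyl oxygen of the acetyl group. Such a contact would stabilize the transition state relative to the separated molecules. The forecaster concluded that the hydroxymethyl member would have the lower barrier, and it guessed a size for the gap between the two barriers, with the contact as its main source.

Unless something else is named, an energy here is an electronic energy at ωB97M-V/def2-TZVP on geometries from B3LYP-D3(BJ)/def2-SVP in the gas phase, and a barrier is counted from the separated molecules. On the direction of the change, the blind forecast that the hydroxymethyl member would have the lower barrier holds: the barrier in electronic energy above the separated molecules at ωB97M-V/def2-TZVP//B3LYP-D3(BJ)/def2-SVP in the gas phase for the hydroxymethyl member, 4.5 kcal/mol, is lower than that for the ethyl member, 7.2 kcal/mol. The blind forecast of 1.5 kcal/mol for the gap by which the hydroxymethyl member would lie below the other, both barriers taken in electronic energy above the separated molecules at ωB97M-V/def2-TZVP//B3LYP-D3(BJ)/def2-SVP in the gas phase, came out 1.2 kcal/mol too small, which counts as a hit. In the calculation, the barrier in electronic energy above the separated molecules at ωB97M-V/def2-TZVP//B3LYP-D3(BJ)/def2-SVP in the gas phase of the ethyl member lies 2.7 kcal/mol above that of the hydroxymethyl member.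

Next come the transition states themselves. By bond order is meant the Wiberg bond order in the IAO basis, at B3LYP-D3(BJ)/def2-SVP. The varied group stands on C4. The bond to ask about now is C5-C4, and beside it C3-C1 at the other end of the alkyne. In the optimised structure of the ethyl member, C5-C4 at the transition state of the ethyl member, 2.59 Å, is longer than C3-C1, 2.24 Å. The hydroxymethyl member has its own pair of distances: C3-C1 at the transition state of the hydroxymethyl member, 2.25 Å, is shorter than C5-C4, 2.58 Å. Placed side by side, the two members are about the same in the C5-C4 distance, the C3-C1 distance, the share of its change in bond order that C5-C4 has made and the share of its change in bond order that C3-C1 has made, all at the transition state. The transition state is early in both members.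

At the end of the path stands the ring, in the hydroxymethyl member `CC(=O)[C@H]1C(CO)=CCN1C`. The reaction energy in electronic energy between the separate, relaxed molecules of the two sides at ωB97M-V/def2-TZVP//B3LYP-D3(BJ)/def2-SVP in the gas phase for the ethyl member, -71.4 kcal/mol, is higher than that for the hydroxymethyl member, -75.7 kcal/mol. The geometries themselves come with barriers of their own: the barrier in electronic energy above the separated molecules at B3LYP-D3(BJ)/def2-SVP in the gas phase for the ethyl member, 3.6 kcal/mol, is higher than that for the hydroxymethyl member, 1.0 kcal/mol.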